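`CC[C@@:5]1(C2CC2)[CH2:4][C:8](=O)[O:2]1>>CC[C:5](C1CC1)=[CH2:4].O=[C:8]=[O:2]`

`CC[C@@:5]1(c2ccc([N+](=O)[O-])cc2)[CH2:4][C:8](=O)[O:2]1>>CC[C:5](c1ccc([N+](=O)[O-])cc1)=[CH2:4].O=[C:8]=[O:2]`

The two reactions shown share their class: either one, taken from left to right as drawn, is a loss of carbon dioxide from a beta-lactone ([2+2] cycloreversion to an alkene).

Both the cyclopropyl member and the 4-nitrophenyl member have a single molecule on the left-hand side, built around a four-membered ring of C5, C4, C8 and O2. In that ring, C4 is a methylene carbon, C8 is the carbonyl carbon with its oxygen outside the ring, O2 is the ring oxygen, and C5 carries an ethyl group and one further group. On the right-hand side stand two molecules: carbon dioxide, made of C8, O2 and the carbonyl oxygen, and an alkene built on C4 and C5. The ring is gone. Two bonds break, C4-C8 and C5-O2. C4-C5 rises to a double bond, and O2-C8 rises to a double bond.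

The one change between the members is the group on C5: a cyclopropyl group in the cyclopropyl member, a 4-nitrophenyl group in the 4-nitrophenyl member. In each, a ring carbon of that group is bonded straight to C5, an atom whose bonds change. On the left-hand side the group stands on a carbon of the four-membered ring, next to C4 and O2; on the right-hand side it stands on an alkene carbon, with C4 as the methylene end of the double bond. The nitro group of the 4-nitrophenyl member stands on the benzene ring carbon opposite the one bonded to C5, and none of its atoms has a bond that changes.

The reaction energies compared are electronic ones, from the single level B3LYP-D3(BJ)/def2-SVP; reaction energies are ranked with their signs, the more negative being the lower, and not ranked at 1.0 kcal/mol or less apart; a reaction energy is, for both members, the difference between the separate, relaxed molecules of the two sides, left-hand side subtracted from right-hand side; the structures of reactants and products were optimised once, in the gas phase, and both media use them.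

In the gas phase the reaction energy of the cyclopropyl member is -4.7 kcal/mol and that of the 4-nitrophenyl member -8.2 kcal/mol, so that the 4-nitrophenyl member lies 3.5 kcal/mol lower.

For the reaction energy in a conductor-like polarizable continuum model of acetonitrile the calculation returns -2.0 kcal/mol for the cyclopropyl member and -5.4 kcal/mol for the 4-nitrophenyl member, so that the 4-nitrophenyl member lies 3.4 kcal/mol lower.

Subtracting the cyclopropyl member's reaction energy from the 4-nitrophenyl member's gives the energy of a formal exchange: the 4-nitrophenyl member's reaction forwards, the cyclopropyl member's backwards.

From the gas phase to the conductor-like model of acetonitrile, +2.7 kcal/mol is the shift of the cyclopropyl member's reaction energy and +2.8 kcal/mol that of the 4-nitrophenyl member's: the difference goes from -3.5 kcal/mol to -3.4 kcal/mol, a change of 0.1 kcal/mol.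

From 106 reactions of this class 196 pairs were formed and counted: signs aside, the median is 2.7 kcal/mol for a reaction energy's shift and 0.6 kcal/mol for a difference's change, and 1.0 kcal/mol bounds the change in eight pairs out of ten; a lower member is named in the gas phase in 140 pairs; in the conductor-like model of acetonitrile that member stays lower in 120, gives way in none, and the call is too close in 20; this pair was itself counted.

For a pair of the class that was not counted, estimate the difference in the conductor-like model of acetonitrile by the one in the gas phase; eight times out of ten the two lie within 1.0 kcal/mol; in 120 of the 140 ranked pairs the lower member stays the same; for a single reaction energy the median shift is 2.7 kcal/mol, two times the difference's 0.6 kcal/mol or more; whether the continuum model is right in itself, these counts do not say.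

Held against that rule, this pair's difference changes by 0.1 kcal/mol, within the rule's 1.0 kcal/mol; in the gas phase as in the conductor-like model of acetonitrile, the lower reaction energy belongs to the 4-nitrophenyl member.

How often such an estimate holds was counted on some computed cases of the class; for further cases it may hold less often.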